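For the step `C[C:8](C)=[O+:9][O-:1].Fc1ccccc1C[OH:5]>>C[C:8](C)([O:9][OH:1])[O:5]Cc1ccccc1F`, which bonds have to be made and broken, and what does its reaction energy come to?

The step drawn here, read from left to right, is an addition of the O-H bond of a single water or alcohol molecule across a carbonyl oxide, computed in the gas phase.

Start with the labels: C8-O5 forms, O1-H5 forms and O5-H5 breaks. Two bonds are new on the product side and one is gone.

The reactant side holds two separate molecules. One is the carbonyl oxide `C[C:8](C)=[O+:9][O-:1]`, where C8 is double-bonded to O9. O9 carries a formal positive charge and O1, at the end of the chain, a formal negative charge. Two methyl groups sit on C8. The other is the alcohol `[OH:5]Cc1ccccc1F`, where O5 holds H5 and a methylene group that joins it to a benzene ring. A fluorine atom stands on the ring carbon next to the one that carries the methylene group.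

The product side is one molecule, `C[C:8](C)([O:9][OH:1])[O:5]Cc1ccccc1F`. C8-O9 drops to a single bond, and the two formal charges of the carbonyl oxide are gone from the drawing. C8 now has four single bonds, and O5 links it to the benzyl group. O1, with the former H5 on it, is the end of a hydroperoxide group on C8.

A reaction energy here is the product side's energy less the reactant side's, taken between the separate, relaxed molecules of the two sides; throughout this class two molecules become one; geometries, harmonic frequencies and energies are all computed at B3LYP-D3(BJ)/def2-SVP in the gas phase. This step's reaction energy: -44.7 kcal/mol in electronic energy, -41.5 kcal/mol with zero-point energy; the correction is +3.2 kcal/mol. The correction is a change in zero-point energy, the energy that every vibration keeps even at absolute zero: where two molecules join, part of their translation and rotation turns into new vibrations, which add to the product side's zero-point energy. Over all 22,029 computed steps in which two molecules become one, whatever their class, none larger than 28 non-hydrogen atoms, the correction has a median of +4.5 kcal/mol, and four in five lie between +3.4 kcal/mol and +5.6 kcal/mol; so a step of no known class is estimated by its electronic reaction energy plus 4.5 kcal/mol, with 1.1 kcal/mol as the margin. That margin comes from the classes counted, most of them cycloadditions, and holds less often outside them. Counting this class alone, 95 steps give a median correction of +3.7 kcal/mol, four in five between +2.9 kcal/mol and +4.9 kcal/mol; this step's own correction lies inside that range. With the class known, add 3.7 kcal/mol to a further step's electronic reaction energy to get the one with zero-point energy, with a margin of 1.2 kcal/mol (how far that range reaches from its median); both margins are on the correction between the two kinds of energy, neither on the level's own error. Here the rule by the count of molecules yields -40.2 kcal/mol and the calculation -41.5 kcal/mol: a gap of 1.3 kcal/mol, outside that rule's margin of 1.1 kcal/mol. Worked with the class's median, -44.7 kcal/mol plus 3.7 kcal/mol comes to -41.0 kcal/mol, 0.5 kcal/mol from the computed -41.5 kcal/mol, inside the class's margin of 1.2 kcal/mol; the nearer estimate is the class's.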